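`C/[C:1](CC#N)=[S+:5]\[O-:3].COC(=O)[CH:8]=[CH2:2]>>COC(=O)[C@H:8]1[O:3][S:5][C@:1](C)(CC#N)[CH2:2]1`

`CC(C)/[C:1](C)=[S+:5]/[O-:3].COC(=O)[CH:8]=[CH2:2]>>COC(=O)[C@@H:8]1[O:3][S:5][C@@:1](C)(C(C)C)[CH2:2]1`

The two reactions drawn here belong to one class: read from left to right, each is a 1,3-dipolar cycloaddition of a sulfine (a thiocarbonyl oxide) to an alkene.

The cyanomethyl member and the isopropyl member differ at one place: the group on C1, the sulfine carbon. In the cyanomethyl member that group is a methylene carrying a cyano group; in the isopropyl member it is an isopropyl group, whose attached carbon carries two methyl groups. It sits directly on C1, an atom that takes on a new bond in the reaction. C1 also carries a methyl group in both members, and the rest of each sulfine is the same: C1 is double-bonded to S5, which has a formal positive charge, and S5 holds O3, which has a formal negative charge. The partner in both is methyl acrylate, with an alkene between C2, a terminal methylene, and C8, which carries the methyl ester group. Two bonds form: C1-C2 and O3-C8. C1-S5 drops to a single bond, and C2-C8 drops to a single bond. No bond breaks as drawn. The product in each case is a saturated five-membered ring of C1, C2, C8, O3 and S5. Its C1 bears the methyl group and the varied group, and its C8 bears the ester group and a hydrogen.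

The zero of both barriers is the separated molecules; no structure is optimised anew for either level: the geometries are those of B3LYP-D3(BJ)/def2-SVP; two barriers that lie 1.0 kcal/mol or less apart count as too close to call; the barriers are given in electronic energy, in the gas phase. The members are compared by their exo transition states, and the endo ones are left out.

At B3LYP/def2-SVP the barrier is 19.6 kcal/mol for the cyanomethyl member and 20.7 kcal/mol for the isopropyl member; between the two lies a gap of 1.1 kcal/mol, the cyanomethyl member being the lower.

The cyanomethyl member comes to a barrier of 10.1 kcal/mol at B3LYP-D3(BJ)/def2-SVP, the isopropyl member to one of 10.4 kcal/mol; the gap, 0.3 kcal/mol, is too close to call.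

Set against B3LYP/def2-SVP, B3LYP-D3(BJ)/def2-SVP moves the cyanomethyl member's barrier by -9.5 kcal/mol and the isopropyl member's by -10.3 kcal/mol: the gap (the isopropyl member's barrier less the cyanomethyl member's) goes from +1.1 kcal/mol to +0.3 kcal/mol and so moves by 0.8 kcal/mol.

Across 436 counted pairs of 356 reactions in this class, the median size of a barrier's move is 10.2 kcal/mol, that of a gap's move 0.6 kcal/mol; 1.1 kcal/mol or less is the move of eight gaps in ten; 280 of the pairs have a gap that is called at B3LYP/def2-SVP: at B3LYP-D3(BJ)/def2-SVP the order is kept in 250 of these, turned round in none and too close to call in 30; this pair is one of those counted.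

For a further pair of this class, what the gap is at B3LYP/def2-SVP serves as the estimate at B3LYP-D3(BJ)/def2-SVP, and eight of ten stay within 1.1 kcal/mol of that; against a gap's 0.6 kcal/mol, a barrier's own median move is 10.2 kcal/mol: twice as much or more; the 1.1 kcal/mol comes from the spread of the gaps' moves and says nothing of the error of either level.

The gap of this pair moves by 0.8 kcal/mol, which lies within the 1.1 kcal/mol that covers eight cases of ten; and the order that is called at B3LYP/def2-SVP cannot be called at B3LYP-D3(BJ)/def2-SVP.

How often such an estimate holds was counted on some computed cases of the class; for further cases it may hold less often.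

A basis as small as def2-SVP describes oxidised sulfur poorly. On the same geometries the more reliable ωB97M-V/def2-TZVP gives barriers of 21.3 kcal/mol for the cyanomethyl member and 22.0 kcal/mol for the isopropyl member.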